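Look at what hangs on the reacting atoms in `O=[N+]([O-])/[CH:1]=[CH:9]/[CH:3]=[CH2:5].C/[N:8]=[CH:6]/C1OCCO1>>C[N:8]1[C@@H:1]([N+](=O)[O-])[CH:9]=[CH:3][CH2:5][C@H:6]1C1OCCO1`. C1, one end of the four-carbon chain, carries the nitro group, and C5, the other end, is a bare methylene. In the second molecule, C6 carries a five-membered ring with two oxygens, and N8, at the other end of the carbon-nitrogen double bond, carries a methyl group. Two bonds form, C5-C6 and C1-N8, and the product has a six-membered ring that contains N8. C3-C9 rises to a double bond. C5-C3, C9-C1 and C6-N8 each drop to a single bond.

The step drawn here, read from left to right, is a hetero-Diels-Alder reaction of a diene with a heterodienophile.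

The transition state in the calculation is endo, and its reacting atoms form a ring of six. Anyone planning this reaction wants one figure for the barrier, yet one saddle point can be quoted in several correct ways. How high does it stand above the two molecules apart? How does that figure move from one kind of energy to the next? And where does the count start?

Unless the sentence names something else, read every energy as electronic energy at ωB97M-V/def2-TZVP on geometries from B3LYP-D3(BJ)/def2-SVP in the gas phase and every barrier as measured from the separated molecules. On that footing the calculation gives the step a barrier of 23.1 kcal/mol above the separated molecules, in electronic energy at ωB97M-V/def2-TZVP//B3LYP-D3(BJ)/def2-SVP in the gas phase. Next in line comes a barrier of 25.6 kcal/mol above the separated molecules, in electronic energy with zero-point energy at ωB97M-V/def2-TZVP//B3LYP-D3(BJ)/def2-SVP in the gas phase. One kind of energy further on stands a barrier of 24.4 kcal/mol above the separated molecules, in enthalpy at ωB97M-V/def2-TZVP//B3LYP-D3(BJ)/def2-SVP in the gas phase. The step then carries a barrier of 40.8 kcal/mol above the separated molecules, in free energy (harmonic, 1 atm) at ωB97M-V/def2-TZVP//B3LYP-D3(BJ)/def2-SVP in the gas phase.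

The treatment of low modes after Grimme gives each vibration an entropy between that of a harmonic oscillator and that of a free rotor, nearer the rotor the softer the vibration, while zero-point energy and enthalpy stay harmonic. With that treatment the step carries a barrier of 40.8 kcal/mol above the separated molecules, in free energy (low modes after Grimme, 1 atm) at ωB97M-V/def2-TZVP//B3LYP-D3(BJ)/def2-SVP in the gas phase.

The last choice is the standard state. Once it is changed, the harmonic treatment gives a barrier of 38.9 kcal/mol above the separated molecules, in free energy (harmonic, 1 M) at ωB97M-V/def2-TZVP//B3LYP-D3(BJ)/def2-SVP in the gas phase. The Grimme treatment gives a barrier of 38.9 kcal/mol above the separated molecules, in free energy (low modes after Grimme, 1 M) at ωB97M-V/def2-TZVP//B3LYP-D3(BJ)/def2-SVP in the gas phase.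

All of these count from the two molecules far apart. The partners also form a complex at the reactant end of the path, and that minimum is a second place to start. From there the transition state stands at a barrier of 26.0 kcal/mol above the complex of the two partners, in electronic energy at ωB97M-V/def2-TZVP//B3LYP-D3(BJ)/def2-SVP in the gas phase. The same complex as zero gives a barrier of 29.8 kcal/mol above the complex of the two partners, in free energy (low modes after Grimme, 1 atm) at ωB97M-V/def2-TZVP//B3LYP-D3(BJ)/def2-SVP in the gas phase.

How far apart do the two starting points lie? Counted from the complex of the two partners the barrier in electronic energy at B3LYP-D3(BJ)/def2-SVP in the gas phase is 6.3 kcal/mol higher than counted from the separated molecules. The depth of the complex is no sharp number here: in a double-zeta basis close partners borrow each other's basis functions, and that lowers both the complex and the transition state by a few kcal/mol against the separated molecules.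

Now to where the step leads. The step shows a reaction energy that comes to -37.8 kcal/mol between the minima at the two ends of the path, in electronic energy at B3LYP-D3(BJ)/def2-SVP in the gas phase. The step has a reaction energy that comes to -38.1 kcal/mol between the minima at the two ends of the path, in electronic energy at ωB97M-V/def2-TZVP//B3LYP-D3(BJ)/def2-SVP in the gas phase.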